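`C[C:3]#[N+:7][C-:4](c1cccc([N+](=O)[O-])c1)[CH:8]=[CH2:2]>>C[C:3]1=[N:7][C:4](c2cccc([N+](=O)[O-])c2)=[CH:8][CH2:2]1`

`CO[C-:4]([CH:8]=[CH2:2])[N+:7]#[C:3]C>>CO[C:4]1=[CH:8][CH2:2][C:3](C)=[N:7]1`

Each of the two reactions drawn here, read from left to right, is a 1,5-electrocyclisation of a C-vinyl nitrile ylide.

What stays the same in the 3-nitrophenyl member and the methoxy member is the chain of reacting atoms, which runs from C3 through N7, C4 and C8 to C2. C3 carries a methyl group and is drawn triply bonded to N7, which bears the formal positive charge. C4 bears the formal negative charge and links N7 to the vinyl unit, with C8 as the inner carbon of that unit and C2 as its terminal methylene. C3-C2 forms and joins the two ends of the chain; this is the one new bond drawn, and no bond breaks. In the same step C8-C2 drops to a single bond and C4-C8 rises to a double bond, while the triple bond between carbon and nitrogen is redrawn as a double bond.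

The one change is the group on C4. In the 3-nitrophenyl member, C4 is bonded to a carbon of a benzene ring whose nitro group stands meta to that link. In the methoxy member, C4 is bonded to the oxygen of a methoxy group. C4 is neither end of the new bond: N7 lies between it and C3, and C8 lies between it and C2.

Each product holds a ring of five atoms, four carbons and one nitrogen, with two double bonds. In the products N7 and C4 carry no formal charge, the methyl group stands on C3 and the varied group stands on C4.

No lower barrier is named where the two lie within 1.0 kcal/mol; the geometries come from the gas phase for both media; a barrier means, for both members, the height above the reactant at its lowest located minimum; all barriers here are electronic energies from one level, B3LYP-D3(BJ)/def2-SVP.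

In the gas phase, the 3-nitrophenyl member has a barrier of 11.7 kcal/mol and the methoxy member one of 10.1 kcal/mol, a gap of 1.6 kcal/mol with the methoxy member as the lower.

The barriers in a conductor-like polarizable continuum model of toluene are 11.6 kcal/mol for the 3-nitrophenyl member and 10.0 kcal/mol for the methoxy member, a gap of 1.6 kcal/mol with the methoxy member as the lower.

Going from the gas phase to the conductor-like model of toluene, the barrier of the 3-nitrophenyl member moves by -0.1 kcal/mol, that of the methoxy member by -0.1 kcal/mol: taken as the methoxy member's barrier less the 3-nitrophenyl member's, the gap is -1.6 kcal/mol before the change and after, the same to the tenth.

Across 117 counted pairs of 104 reactions in this class, a barrier's move has a median size of 0.2 kcal/mol, a gap's move one of 0.1 kcal/mol, and eight of ten gaps move by no more than 0.3 kcal/mol; 58 of the pairs have a gap that is called in the gas phase: in the conductor-like model of toluene the order is kept in 54 of these, turned round in none and too close to call in 4; the count takes in this pair too.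

As for a further pair of this class, the estimate of the gap in the conductor-like model of toluene is the gap in the gas phase, to within 0.3 kcal/mol in eight cases of ten; a barrier by itself moves by 0.2 kcal/mol in the median, at least twice as far as a gap (0.1 kcal/mol); these numbers leave aside how near the continuum model comes to the truth.

Here the gap moves by 0.0 kcal/mol, which is within the allowance of 0.3 kcal/mol; the order of the two holds, with the methoxy member the lower in the gas phase as in the conductor-like model of toluene.

How often such an estimate holds was counted on some computed cases of the class; for further cases it may hold less often.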